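Question: for the rearrangement `C/[C:4](O)=[N:8]/C[CH2:7][CH:6]=O>>C[C@:4](O)([N:8]1C[CH2:7]1)[CH:6]=O`, what did a forecaster who saw only the structures say about the barrier, the changing bonds and the transition state, and what does the calculation give?

The forecaster thought at once of a formyl shift joined to a ring closure. It pictured the formyl carbon being handed from one carbon to another while the carbon it leaves closes onto nitrogen. The forecaster reasoned that three bond changes in one event would be costly, since a plain carbon-carbon single bond would have to be given up. It reasoned further that a three-membered ring would have to be built in the same event, and that this would add to the cost. The forecaster judged that the formyl group and the hydroxyl group would soften the charge build-up somewhat, and that the barrier should be high even so. The forecaster argued that the reactant would give up the conjugation of its hydroxyl group with the carbon-nitrogen double bond. It also argued that the product would carry a small ring and a fully substituted carbon, so the product should lie above the reactant. From that the forecaster inferred that the transition state would be late. The breaking carbon-carbon bond was expected to be largely gone there, and the new carbon-nitrogen bond was expected to be fairly advanced.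

Now the structures as drawn. In the reactant `C/[C:4](O)=[N:8]/C[CH2:7][CH:6]=O`, C4 carries a methyl group and a hydroxyl group and is doubly bonded to N8. From N8 a chain of two methylene groups runs to the aldehyde carbon C6, and C7 is the methylene group next to C6. In the product `C[C@:4](O)([N:8]1C[CH2:7]1)[CH:6]=O`, C4 bears the methyl group, the hydroxyl group, N8 and the formyl carbon C6. N8 sits with C7 and the other methylene carbon in a ring of three atoms. Between the two pictures C4-C6 forms, C7-N8 forms and C7-C6 breaks, while C4-N8 drops to a single bond. The four reacting atoms C4, C6, C7 and N8 make up a ring of four atoms at the transition state.

What does that ring look like? The calculation gives lengths of 1.70 Å for C4-C6 and 1.96 Å for C7-N8 and 1.94 Å for C7-C6 at the transition state. For what follows, the charges are IAO charges and the bond orders are of Wiberg's kind, in the IAO basis, at B3LYP-D3(BJ)/def2-SVP on the data set's geometries. The calculation assigns a bond order of 0.66 for C4-C6 at the transition state, a bond order of 0.30 for C7-N8 and a bond order of 0.56 for C7-C6. The former double bond shows a bond order of 1.14 for C4-N8. On how far each has come: C4-C6 has made 71% of its change in bond order, and C7-N8 has made 30% of its change in bond order. For the breaking bond, C7-C6 has made 44% of its change in bond order. Over all three, on average the three forming and breaking bonds stand at 48% of their change in bond order. On the two forming bonds: at the transition state, C4-C6 is further along than C7-N8. The charges in the ring come out as C4 with a charge of 0.29 e at the transition state and C6 with a charge of 0.18 e. The other two atoms are C7 with a charge of -0.28 e and N8 with a charge of -0.16 e.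

How high is the saddle point? On the convention for the energies: barriers are counted from the reactant as the data set optimised it on its own; unless something else is named they are given in electronic energy, in the gas phase, at B3LYP-D3/TZVP. The energies are the RGD1 data set's own, at B3LYP-D3/TZVP; the set assigned the saddle point to this reaction with a trained classifier and reports no path followed from it at a DFT level; bond orders and charges are ours, at B3LYP-D3(BJ)/def2-SVP on the data set's geometries. The calculation gives a barrier in electronic energy at B3LYP-D3/TZVP in the gas phase (above the reactant as the data set optimised it on its own) that comes to 91.8 kcal/mol. Between the two sides the calculation gives a 25.0 kcal/mol reaction energy in electronic energy at B3LYP-D3/TZVP in the gas phase (between the molecules of the two sides, each as the data set optimised it on its own). For the back reaction it gives a 66.8 kcal/mol reverse barrier in electronic energy at B3LYP-D3/TZVP in the gas phase (above the product as the data set optimised it on its own).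

The verdicts, item by item. On the barrier: the blind forecast of 58.0 kcal/mol for the barrier in electronic energy at B3LYP-D3/TZVP in the gas phase (above the reactant as the data set optimised it on its own) was 33.8 kcal/mol too low. On the forming carbon-nitrogen bond: the blind forecast of 2.05 Å for C7-N8 at the transition state was 0.09 Å too long, which counts as a hit. On the breaking carbon-carbon bond: the forecast of 2.10 Å for C7-C6 was 0.16 Å too long. On the position of the transition state: the blind forecast that the transition state would be late does not hold: the saddle point is central.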